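The reaction as drawn is `CC[CH:3]=[N+:4]=[N-:5].c1coc([C:8]#[CH:1])n1>>CC[C@@H:3]1[N:4]=[N:5][CH:1]=[C:8]1c1ncco1`. An ethyl group sits on the diazo carbon C3, next to N4, and N5 ends the diazo chain. On the other partner an oxazole ring sits on the alkyne carbon C8, while the terminal alkyne carbon C1 carries a hydrogen. The step drawn here, read from left to right, is a 1,3-dipolar cycloaddition of a diazo compound to an alkyne. C3-C8 and N5-C1 form, and the five-membered ring of the product closes through C3, N4, N5, C1 and C8. C3-N4 drops to a single bond, and the triple bond C8-C1 becomes a double bond. In the product C3 is a saturated ring carbon bearing the ethyl group, and the oxazole ring stays on C8.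

From these structures the forecaster reasoned that the ethyl group and the withdrawing oxazole ring would narrow the frontier gap. It expected the barrier to lie below that of unactivated partners. The forecaster reasoned that exchanging the triple bond and the diazo system for two new bonds should be strongly downhill. It thought that conjugation with the oxazole ring should help.

Which figure one quotes for this saddle point depends on the kind of energy, and the discussion begins with the bare electronic one. What follows is electronic energy at ωB97M-V/def2-TZVP on geometries from B3LYP-D3(BJ)/def2-SVP in the gas phase wherever nothing else is named, with each barrier counted from the separated molecules. The calculation finds an 8.4 kcal/mol barrier in electronic energy above the separated molecules at ωB97M-V/def2-TZVP//B3LYP-D3(BJ)/def2-SVP in the gas phase for the saddle point. The blind forecast of 14.0 kcal/mol for the barrier in electronic energy above the separated molecules at ωB97M-V/def2-TZVP//B3LYP-D3(BJ)/def2-SVP in the gas phase came out 5.6 kcal/mol too high.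

The first correction brings a 9.5 kcal/mol barrier in electronic energy with zero-point energy above the separated molecules at ωB97M-V/def2-TZVP//B3LYP-D3(BJ)/def2-SVP in the gas phase. Next comes a 9.0 kcal/mol barrier in enthalpy above the separated molecules at ωB97M-V/def2-TZVP//B3LYP-D3(BJ)/def2-SVP in the gas phase. The following kind of energy gives a 22.3 kcal/mol barrier in free energy (harmonic, 1 atm) above the separated molecules at ωB97M-V/def2-TZVP//B3LYP-D3(BJ)/def2-SVP in the gas phase. At the geometry's own level, going from electronic energy to free energy (harmonic, 1 atm) at B3LYP-D3(BJ)/def2-SVP in the gas phase raises the barrier, counted from the separated molecules, by 13.9 kcal/mol. The treatment of low modes after Grimme gives each vibration an entropy between that of a harmonic oscillator and that of a free rotor, the closer to the rotor the softer the vibration, while zero-point energy and enthalpy stay harmonic. That treatment yields a 22.7 kcal/mol barrier in free energy (low modes after Grimme, 1 atm) above the separated molecules at ωB97M-V/def2-TZVP//B3LYP-D3(BJ)/def2-SVP in the gas phase. A change of standard state brings a 20.4 kcal/mol barrier in free energy (harmonic, 1 M) above the separated molecules at ωB97M-V/def2-TZVP//B3LYP-D3(BJ)/def2-SVP in the gas phase. The final variant is a 20.8 kcal/mol barrier in free energy (low modes after Grimme, 1 M) above the separated molecules at ωB97M-V/def2-TZVP//B3LYP-D3(BJ)/def2-SVP in the gas phase.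

The kind of energy is one axis of the comparison, and the level of theory is another. Across the levels, the barrier in electronic energy above the separated molecules in the gas phase, always with the saddle point and the minima on both sides as optimised at B3LYP-D3(BJ)/def2-SVP, comes to 4.9 kcal/mol at B3LYP-D3(BJ)/def2-SVP, 7.7 kcal/mol at B3LYP-D3(BJ)/def2-TZVP, 6.3 kcal/mol at PBE0-D3(BJ)/def2-TZVP, 8.7 kcal/mol at ωB97X-D/6-311+G(d,p) and 8.4 kcal/mol at ωB97M-V/def2-TZVP. Taken one at a time, in electronic energy in the gas phase, the change from B3LYP-D3(BJ)/def2-SVP to B3LYP-D3(BJ)/def2-TZVP//B3LYP-D3(BJ)/def2-SVP raises the barrier, counted from the separated molecules, by 2.8 kcal/mol. In the same way, in electronic energy in the gas phase, the change from B3LYP-D3(BJ)/def2-SVP to PBE0-D3(BJ)/def2-TZVP//B3LYP-D3(BJ)/def2-SVP raises the barrier, counted from the separated molecules, by 1.4 kcal/mol. Likewise, in electronic energy in the gas phase, the change from B3LYP-D3(BJ)/def2-SVP to ωB97X-D/6-311+G(d,p)//B3LYP-D3(BJ)/def2-SVP raises the barrier, counted from the separated molecules, by 3.8 kcal/mol.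

What remains is where the step leads, once the ring has closed. The step has a reaction energy of -60.2 kcal/mol in electronic energy between the minima at the two ends of the path at ωB97M-V/def2-TZVP//B3LYP-D3(BJ)/def2-SVP in the gas phase. The same path shows a reaction energy of -56.8 kcal/mol in electronic energy between the minima at the two ends of the path at B3LYP-D3(BJ)/def2-SVP in the gas phase. The calculation also yields a reaction energy of -64.9 kcal/mol in electronic energy between the separate, relaxed molecules of the two sides at ωB97M-V/def2-TZVP//B3LYP-D3(BJ)/def2-SVP in the gas phase. The blind forecast of -45.0 kcal/mol for the reaction energy in electronic energy between the separate, relaxed molecules of the two sides at ωB97M-V/def2-TZVP//B3LYP-D3(BJ)/def2-SVP in the gas phase came out 19.9 kcal/mol too high.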